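`CC(=O)[N-:8]/[N+:4](C)=[N:9]/C.C[Se][CH:6]=[CH2:3]>>C[Se][C@@H:6]1[N:8](C(C)=O)[N:4](C)[N:9](C)[CH2:3]1`

`C/[N:9]=[N+:4](\C)[N-:8]C(=O)C(F)(F)F.C[Se][CH:6]=[CH2:3]>>C[Se][C@H:6]1[N:8](C(=O)C(F)(F)F)[N:4](C)[N:9](C)[CH2:3]1`

The pair shown is made of two reactions of a single class: from left to right as drawn, a 1,3-dipolar cycloaddition of an azimine to an alkene each time.

The one change between the two structures is the group on N8: an acetyl group in the acetyl member, a trifluoroacetyl group in the trifluoroacetyl member. Where the acetyl member has a methyl group on the carbonyl carbon, the trifluoroacetyl member has a trifluoromethyl group.

The left-hand side of each reaction holds two separate molecules. One is the azimine, a chain of three nitrogens, N8, N4 and N9: N8 carries the negative charge and the acyl group, N4 carries the positive charge and a methyl group, and N9 carries a methyl group and is double-bonded to N4. The other is the alkene, with C3 as its methylene end and C6 bearing the methylseleno group.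

The right-hand side holds one molecule, a five-membered ring of N8, N4, N9, C3 and C6, with no formal charges. Two new bonds appear in it: N9-C3 and N8-C6. N9-N4 drops to a single bond, and C3-C6 drops to a single bond.

The changed group sits on N8 on both sides, directly on an atom whose bonds change. On the left, N8 is the charged end of the nitrogen chain; on the right, it is the ring nitrogen joined to C6. The carbonyl carbon stands between N8 and the methyl or trifluoromethyl group.

Lower means more negative or less positive, and a lower member is named only where the two differ by more than 1.0 kcal/mol; both reaction energies are defined alike: the difference between the separate, relaxed molecules of the two sides, with the left-hand side subtracted; what is compared throughout is the electronic reaction energy in the gas phase; at neither level is a structure relaxed again: reactants and products stand as optimised at B3LYP-D3(BJ)/def2-SVP.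

For the reaction energy at B3LYP/def2-SVP the calculation returns -35.5 kcal/mol for the acetyl member and -39.4 kcal/mol for the trifluoroacetyl member: the trifluoroacetyl member is lower in reaction energy by 3.9 kcal/mol.

The reaction energies at B3LYP-D3(BJ)/def2-SVP are -45.3 kcal/mol (the acetyl member) and -49.6 kcal/mol (the trifluoroacetyl member): the trifluoroacetyl member is lower in reaction energy by 4.3 kcal/mol.

Subtracting the acetyl member's reaction energy from the trifluoroacetyl member's gives the energy of a formal exchange: the trifluoroacetyl member's reaction forwards, the acetyl member's backwards.

From B3LYP/def2-SVP to B3LYP-D3(BJ)/def2-SVP, -9.8 kcal/mol is the shift of the acetyl member's reaction energy and -10.2 kcal/mol that of the trifluoroacetyl member's; with its sign, the difference is -3.9 kcal/mol before and -4.3 kcal/mol after the change, 0.4 kcal/mol apart.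

For this class the count runs over 289 pairs, which draw on 214 reactions: signs aside, the median is 9.4 kcal/mol for a reaction energy's shift and 0.5 kcal/mol for a difference's change, and 1.1 kcal/mol bounds the change in eight pairs out of ten; for the 217 pairs that can be ranked at B3LYP/def2-SVP, the ranking at B3LYP-D3(BJ)/def2-SVP is the same in 202, reversed in none and too close to call in 15; this pair is part of that count.

If a further pair from the class is to be judged, the difference at B3LYP/def2-SVP serves as the estimate at B3LYP-D3(BJ)/def2-SVP, to within 1.1 kcal/mol eight times out of ten; the ranking is kept in 202 of 217 ranked pairs; the 0.5 kcal/mol of a difference compares with 9.4 kcal/mol for a reaction energy on its own: at least double; the 1.1 kcal/mol reflects how the differences scatter, not how accurate either level is.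

Carried over unchanged, this pair's difference would be off by 0.4 kcal/mol, within the 1.1 kcal/mol allowed; at B3LYP/def2-SVP as at B3LYP-D3(BJ)/def2-SVP, the lower reaction energy belongs to the trifluoroacetyl member.

How often such an estimate holds was counted on some computed cases of the class; for further cases it may hold less often.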